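In `[H]/[N:7]=[C:3]([C:6](C)=O)/[C:2](O)=[CH:5]\O` the imine carbon C3 carries three neighbours: the nitrogen N7, which bears one hydrogen, the acetyl carbon C6, and the enol carbon C2. C2 holds a hydroxyl group and is double-bonded to C5, which carries a hydrogen and a second hydroxyl group. The acetyl group therefore sits two carbons away from C5, with C3 and C2 between them. In the product `C[C:6](=O)[CH:5](O)[C:2](O)=[C:3]=[NH:7]` the acetyl group stands on C5. The step is thus a shift of the acetyl carbon along the chain: C3-C6 breaks and C6-C5 forms. The rest of the skeleton adjusts as drawn. C2-C5 drops to a single bond, and C2-C3 rises to a double bond. C3, now without its acetyl group, is left with two neighbours and a double bond to each, while N7 keeps its hydrogen and both hydroxyl groups stay where they were. At the saddle point four of the five labelled atoms form a ring, and one bond that changes only in its computed order, C3-N7, lies outside it.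

The saddle point and the minima on both sides of it were optimised at B3LYP-D3(BJ)/def2-SVP; every other level enters as a single point on those structures. Two questions are open. How high is the barrier for moving an acetyl group in this way? By how much does the number differ once the energy is evaluated at another level? For the convention, barriers are counted from the minimum at the reactant end of the path; unless something else is named they are given in electronic energy, in the gas phase, at B3LYP-D3(BJ)/def2-SVP. For the acetyl shift, keeping the structures of the saddle point and of the minima on both sides as B3LYP-D3(BJ)/def2-SVP gave them, the barrier in electronic energy above the minimum at the reactant end of the path in the gas phase is 62.6 kcal/mol at B3LYP-D3(BJ)/def2-SVP, 63.1 kcal/mol at B3LYP/def2-SVP, 62.1 kcal/mol at M06-2X/def2-TZVP and 60.7 kcal/mol at ωB97M-V/def2-TZVP.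

The energy of the product end relative to the reactant end is a separate matter. At the geometry's own level the acetyl shift has a reaction energy of 14.9 kcal/mol in electronic energy between the minima at the two ends of the path at B3LYP-D3(BJ)/def2-SVP in the gas phase. The single point with the dispersion term left out yields a reaction energy of 14.4 kcal/mol in electronic energy between the minima at the two ends of the path at B3LYP/def2-SVP//B3LYP-D3(BJ)/def2-SVP in the gas phase. Next stands a reaction energy of 9.3 kcal/mol in electronic energy between the minima at the two ends of the path at M06-2X/def2-TZVP//B3LYP-D3(BJ)/def2-SVP in the gas phase. The remaining level comes out with a reaction energy of 9.2 kcal/mol in electronic energy between the minima at the two ends of the path at ωB97M-V/def2-TZVP//B3LYP-D3(BJ)/def2-SVP in the gas phase.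

The shifts of the barrier are taken in the same sequence of levels. For the acetyl migration, set against B3LYP-D3(BJ)/def2-SVP, B3LYP/def2-SVP//B3LYP-D3(BJ)/def2-SVP moves the barrier, counted from the minimum at the reactant end of the path, by 0.5 kcal/mol, which counts as about the same, both in electronic energy in the gas phase. Then, set against B3LYP-D3(BJ)/def2-SVP, M06-2X/def2-TZVP//B3LYP-D3(BJ)/def2-SVP moves the barrier, counted from the minimum at the reactant end of the path, by 0.5 kcal/mol, which counts as about the same, both in electronic energy in the gas phase. Finally, set against B3LYP-D3(BJ)/def2-SVP, ωB97M-V/def2-TZVP//B3LYP-D3(BJ)/def2-SVP lowers the barrier, counted from the minimum at the reactant end of the path, by 1.9 kcal/mol, both in electronic energy in the gas phase.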